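Bonds to account for in `C/[C:1](=[CH:4]/[C:5](c1ccoc1)=[O:3])[O:8][SiH:2](C)C>>C[C:1](/[CH:4]=[C:5](/c1ccoc1)[O:3][SiH:2](C)C)=[O:8]`: O3-Si2 has to be made and O8-Si2 has to be broken. As drawn, from left to right, this step is a 1,5-shift of a silyl group between the two oxygens of a silyl enol ether of a 1,3-dicarbonyl compound.

Start with the reactant. Read along the chain, the reacting atoms run O8, C1, C4, C5, O3, with Si2 hanging on O8 at one end. Si2 has four bonds: one to O8, one to a hydrogen and two to methyl groups. O8 is the ether oxygen of the enol part, bonded to C1 and Si2. C1 bears a methyl group and a double bond to C4. C4 carries one hydrogen and a single bond to C5. C5 is a carbonyl carbon, doubly bonded to O3, and its third bond goes to a furan ring. That ring has five atoms, four carbons and one oxygen, and the carbon joined to C5 has two carbon neighbours in the ring. So the two oxygens differ in what stands on their carbons: the methyl group on C1, the furan ring on C5.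

Beyond the two silicon-oxygen bonds, four bonds of the chain change as drawn. C1-O8 rises to a double bond and C5-C4 rises to a double bond. O3-C5 drops to a single bond and C4-C1 drops to a single bond. The furan ring and the two methyl groups on silicon are drawn the same on both sides.

What is new in the product `C[C:1](=[O:8])/[CH:4]=[C:5](\[O:3][SiH:2](C)C)c1ccoc1`: O8 is now a ketone oxygen on C1, and O3 now links C5 to Si2, which still bears its hydrogen.

Gas phase, electronic energies, barriers from the reactant at its lowest located minimum; the geometries come from B3LYP-D3(BJ)/def2-SVP. From M06-2X/def2-TZVP to ωB97M-V/def2-TZVP this step's barrier goes from 7.0 kcal/mol to 5.9 kcal/mol: by -1.1 kcal/mol. For that change the class's median is -1.3 kcal/mol over 96 steps computed alike; eight of ten lie between -1.8 kcal/mol and -0.6 kcal/mol; this step lies inside that span. In eight of ten or more of these steps the class's median, added to the barrier at M06-2X/def2-TZVP, gave the barrier at ωB97M-V/def2-TZVP to within 0.7 kcal/mol: on a next step of the class computed alike allow for that much. On this step itself 7.0 kcal/mol with the median added gives 5.7 kcal/mol, 0.2 kcal/mol from the 5.9 kcal/mol at ωB97M-V/def2-TZVP: within that allowance; taken as it is, the barrier at M06-2X/def2-TZVP misses that at ωB97M-V/def2-TZVP by 1.1 kcal/mol; this step is one of the 96 steps counted.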